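Which of the two new bonds has come further at the transition state? I start from the drawing: `O=C1CC[N+:1](=[CH2:2])[N-:4]1.COC(=O)C[N:6]=[CH2:3]>>COC(=O)C[N:6]1[N:4]2C(=O)CC[N:1]2[CH2:2][CH2:3]1`. As drawn, from left to right, this step is a 1,3-dipolar cycloaddition of an azomethine imine to an imine. This way round is one of two ways in which these two partners could add; calculation alone does not settle which way such partners take in an experiment. Now I name the players: partner A is `[CH2:2]=[N+:1]1CCC(=O)[N-:4]1`, which bears N1, C2 and N4, and partner B is `[CH2:3]=[N:6]CC(=O)OC`, which bears C3 and N6.

I read partner A. It holds a five-membered ring. N1 carries the formal positive charge and a methylene end, C2. N4 carries the formal negative charge and sits next to the carbonyl carbon. I read partner B. C3 is a methylene end, double-bonded to N6, and N6 carries a side chain ending in the ester group.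

I write down what must change. C2-C3 forms. N4-N6 forms. C2-N1 drops to a single bond. C3-N6 drops to a single bond. The two partners end up joined at both ends. So I have my questions. How far has each bond come at the saddle point? Does one wait for the other? Which partner gives electrons? How high is the climb, and where does the step end?

I fix the convention: the bond orders are of Wiberg's kind, in the IAO basis and the charges are IAO charges, at B3LYP-D3(BJ)/def2-SVP. I take the forming bonds now. The saddle point has 1.88 Å for C2-C3 and 2.44 Å for N4-N6 at the transition state. I compare the product end, with C2-C3 measuring 1.53 Å at the product end of the path and N4-N6 measuring 1.40 Å. C2-C3 has covered 56% of the way to its product bond order at the transition state, and N4-N6 has covered 24% of the way to its product bond order. That answers my opening question: at the transition state, C2-C3 is further along than N4-N6. Now the sequence. Along the path N4-N6 lags behind C2-C3, and along the path the bonds change in one stage.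

What of the bonds drawn double? I find a bond order of 1.25 for C2-N1 at the transition state and a bond order of 1.46 for C3-N6. Where does this point lie on the path? The transition state is central, and the two forming bonds have made 40% of their change in bond order on average at the transition state.

Next, the electrons. Partner A has given up 0.10 e of charge at the transition state, and partner B has taken up 0.10 e of charge at the transition state.

Now I turn to the energy. The setting, unless another is named: electronic energy, ωB97M-V/def2-TZVP//B3LYP-D3(BJ)/def2-SVP, the gas phase, with a barrier measured from the separated molecules. The path computed for this step runs through the endo saddle point. The calculation gives a 19.8 kcal/mol barrier at ωB97M-V/def2-TZVP//B3LYP-D3(BJ)/def2-SVP in the gas phase, in electronic energy, above the separated molecules. I close with the end of the step, and there I find a reaction energy of -20.1 kcal/mol at ωB97M-V/def2-TZVP//B3LYP-D3(BJ)/def2-SVP in the gas phase, in electronic energy, between the separate, relaxed molecules of the two sides.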